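A: Look at what sits where in `COc1ccc([C:7]2=[CH:3][CH:9]=[CH:1][C@@H:8]2[SiH3:6])cc1>>COc1ccc([C@@:7]2([SiH3:6])[CH:3]=[CH:9][CH:1]=[CH:8]2)cc1`. On the left the silyl group sits on C8, the one saturated ring carbon, and the para-methoxyphenyl group sits on its ring neighbour C7.

B: And on the right?

A: C7 carries both groups, and C8 keeps one hydrogen as a diene carbon. The Si6-C7 bond forms and the Si6-C8 bond breaks. In the same step C8-C1 rises to a double bond, C3-C9 rises to a double bond, C7-C3 drops to a single bond and C9-C1 drops to a single bond.

A: The step drawn here, read from left to right, is a [1,5]-sigmatropic shift of a silyl group around a cyclopentadiene ring.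

B: How high would one expect the barrier to be from the structures alone?

A: The forecaster reasoned that a long, polarizable silicon-carbon bond should make the shift easy. It thought that silicon could expand its coordination at the transition state. It expected a barrier below those of hydrogen or alkyl shifts. The forecaster judged that the effects of the aryl group would roughly cancel.

B: And the energy of the step?

A: The forecaster reasoned that the aryl group would lose its conjugation with the diene. It expected that loss to outweigh the minor gain of a silyl group on a more substituted carbon, and it concluded that the step would cost energy.

B: So where does the saddle point stand?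

A: Unless something else is named, an energy here is an electronic energy at ωB97M-V/def2-TZVP on geometries from B3LYP-D3(BJ)/def2-SVP in the gas phase, and a barrier is counted from the reactant at its lowest located minimum. The calculation gives a barrier of 14.4 kcal/mol in electronic energy above the reactant at its lowest located minimum at ωB97M-V/def2-TZVP//B3LYP-D3(BJ)/def2-SVP in the gas phase. The blind forecast of 16.0 kcal/mol for the barrier in electronic energy above the reactant at its lowest located minimum at ωB97M-V/def2-TZVP//B3LYP-D3(BJ)/def2-SVP in the gas phase was 1.6 kcal/mol too high, which counts as a hit.

B: That is the bare electronic energy. What comes next?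

A: Next comes a barrier of 14.0 kcal/mol in electronic energy with zero-point energy above the reactant at its lowest located minimum at ωB97M-V/def2-TZVP//B3LYP-D3(BJ)/def2-SVP in the gas phase. Then there is a barrier of 13.6 kcal/mol in enthalpy above the reactant at its lowest located minimum at ωB97M-V/def2-TZVP//B3LYP-D3(BJ)/def2-SVP in the gas phase.

B: What is the free energy of activation, in one line?

A: It is the difference between the transition state and the reactant that enters the rate of the step. Here we have a barrier of 14.5 kcal/mol in free energy (harmonic, 1 atm) above the reactant at its lowest located minimum at ωB97M-V/def2-TZVP//B3LYP-D3(BJ)/def2-SVP in the gas phase. Going from electronic energy to free energy (harmonic, 1 atm) at B3LYP-D3(BJ)/def2-SVP in the gas phase moves the barrier, counted from the reactant at its lowest located minimum, by 0.1 kcal/mol, which counts as about the same.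

B: And the low modes?

A: Their treatment gives a barrier of 14.5 kcal/mol in free energy (low modes after Grimme, 1 atm) above the reactant at its lowest located minimum at ωB97M-V/def2-TZVP//B3LYP-D3(BJ)/def2-SVP in the gas phase.

B: What about the standard state?

A: The harmonic treatment shows a barrier of 14.5 kcal/mol in free energy (harmonic, 1 M) above the reactant at its lowest located minimum at ωB97M-V/def2-TZVP//B3LYP-D3(BJ)/def2-SVP in the gas phase. The low-mode treatment shows a barrier of 14.5 kcal/mol in free energy (low modes after Grimme, 1 M) above the reactant at its lowest located minimum at ωB97M-V/def2-TZVP//B3LYP-D3(BJ)/def2-SVP in the gas phase.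

B: Where does the step lead?

A: The path ends with a 5.6 kcal/mol reaction energy in electronic energy between the minima at the two ends of the path at ωB97M-V/def2-TZVP//B3LYP-D3(BJ)/def2-SVP in the gas phase. The geometry calculation shows a 7.9 kcal/mol reaction energy in electronic energy between the minima at the two ends of the path at B3LYP-D3(BJ)/def2-SVP in the gas phase. The two sides have a 5.6 kcal/mol reaction energy in electronic energy between the separate, relaxed molecules of the two sides at ωB97M-V/def2-TZVP//B3LYP-D3(BJ)/def2-SVP in the gas phase. The blind forecast of 3.0 kcal/mol for the reaction energy in electronic energy between the separate, relaxed molecules of the two sides at ωB97M-V/def2-TZVP//B3LYP-D3(BJ)/def2-SVP in the gas phase was 2.6 kcal/mol too low.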